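Three bonds have to be made and two broken in `C/[CH:9]=[CH:8]/Cl.FC(F)(F)[C:4](=[O:10])[O:6][OH:2]>>C[C@@H:9]1[C@@H:8](Cl)[O:2]1.FC(F)(F)[C:4]([OH:10])=[O:6]`: C9-O2, C8-O2 and H2-O10 form, while O2-H2 and O2-O6 break.

As drawn, from left to right, this step is an epoxidation of an alkene by a peracid (the Prilezhaev reaction).

What does each molecule bring to the reacting atoms? The alkene `C/[CH:9]=[CH:8]/Cl` is a chain of three carbons with its double bond between C9 and C8. C9 bears a methyl group and one hydrogen, C8 bears a chlorine and one hydrogen, and the methyl group and the chlorine stand trans across the double bond as drawn. In the peracid `[O:10]=[C:4]([O:6][OH:2])C(F)(F)F`, C4 bears a trifluoromethyl group, a double bond to O10 and a single bond to O6. O6 is joined to O2 by the peroxide bond, and O2 carries H2.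

Where does each atom of the peracid's reacting chain end up? O2 is the oxygen that passes to the alkene: it gives up its bonds to O6 and H2 and takes up bonds to both C9 and C8. H2 passes to O10, within the same molecule.

What becomes of the bonds that remain in place? C9-C8 drops to a single bond. C4-O10 also drops to a single bond, and O6-C4 rises to a double bond, so the two oxygens on C4 exchange their roles.

What is new in the products? `C[C@H:9]1[O:2][C@@H:8]1Cl` has a three-membered ring of C9, C8 and O2, and `[O:6]=[C:4]([OH:10])C(F)(F)F` is a carboxylic acid with the former H2 on O10.

Electronic energies in the gas phase, barriers from the separated molecules; both levels on geometries from B3LYP-D3(BJ)/def2-SVP.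

+1.1 kcal/mol: by so much this step's barrier moves from B3LYP-D3(BJ)/def2-SVP, 8.0 kcal/mol, to B3LYP-D3(BJ)/def2-TZVP, 9.1 kcal/mol. That move has a median of +1.9 kcal/mol in its class (149 steps computed alike) and runs from +0.8 kcal/mol to +3.1 kcal/mol in eight of ten: this step lies inside that span. In eight of ten or more of these steps the class's median, added to the barrier at B3LYP-D3(BJ)/def2-SVP, gave the barrier at B3LYP-D3(BJ)/def2-TZVP to within 1.2 kcal/mol: on a next step of the class computed alike allow for that much. On this step itself 8.0 kcal/mol with the median added gives 9.9 kcal/mol, 0.8 kcal/mol from the 9.1 kcal/mol at B3LYP-D3(BJ)/def2-TZVP: within that allowance.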